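`N[C:2](=O)[O:3]O.C[C:4](C)=[CH2:6]`

Notes to self on the four-membered ring at the saddle point. The reacting atoms C2, O3, C4 and C6 form a ring of four atoms there, and every bond that changes lies in it.

The step is `N[C:2](=O)[O:3]O.C[C:4](C)=[CH2:6]>>C[C:4](C)([O:3]O)[CH2:6][C:2](N)=O`. The partners are `N[C:2](=O)[O:3]O` and `C[C:4](C)=[CH2:6]`. In the peroxy compound, C2 is the carbonyl carbon; it carries the amino group and O3, and O3 carries the hydroxyl oxygen. In the alkene, C4 bears two methyl groups and C6 is the methylene end. Reading across to `C[C:4](C)([O:3]O)[CH2:6][C:2](N)=O`: C6-C2 forms. C4-O3 forms. C2-O3 breaks. C4-C6 drops to a single bond. Net effect as drawn: the alkene is slotted in between the carbonyl carbon and the peroxy oxygen, so the amide group ends up on C6 and the hydroperoxy group on C4. The oxygen-oxygen bond is drawn the same on both sides and stays out of the ring.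

The saddle point and the minima on both sides were optimised at B3LYP-D3(BJ)/def2-SVP; every other level here is a single point on those geometries.

Questions to keep open while reading on. What does it do to the barrier if the dispersion term is left out? What does going to each of the two other levels do to it? How high is the barrier at each level?

Convention before any energy: barriers are counted from the separated molecules; unless something else is named they are given in electronic energy, in the gas phase, at B3LYP-D3(BJ)/def2-SVP.

Shifts before barriers. Starting with the geometry's own level, at B3LYP-D3(BJ)/def2-SVP, in electronic energy, the D3(BJ) dispersion term lowers the barrier, counted from the separated molecules, by 6.5 kcal/mol. Next level: set against B3LYP-D3(BJ)/def2-SVP, M06-2X/def2-TZVP//B3LYP-D3(BJ)/def2-SVP raises the barrier, counted from the separated molecules, by 7.3 kcal/mol, both in electronic energy in the gas phase. Then the remaining one: set against B3LYP-D3(BJ)/def2-SVP, ωB97M-V/def2-TZVP//B3LYP-D3(BJ)/def2-SVP raises the barrier, counted from the separated molecules, by 4.8 kcal/mol, both in electronic energy in the gas phase.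

Now the barriers themselves, in that same order of levels. For this saddle point, the barrier in electronic energy above the separated molecules in the gas phase, always with the saddle point and the minima on both sides as optimised at B3LYP-D3(BJ)/def2-SVP, comes to 43.3 kcal/mol at B3LYP-D3(BJ)/def2-SVP, 49.8 kcal/mol at B3LYP/def2-SVP, 50.6 kcal/mol at M06-2X/def2-TZVP and 48.1 kcal/mol at ωB97M-V/def2-TZVP.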